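`COC(=O)[C:6](/[CH:3]=[N:2]/C1CCCC1)=[N+:1]=[N-:9]`

A methyl ester group sits on C6 and a cyclopentyl group sits on N2 in `COC(=O)[C:6](/[CH:3]=[N:2]/C1CCCC1)=[N+:1]=[N-:9]>>COC(=O)[c:6]1[cH:3][n:2](C2CCCC2)[n:9][n:1]1`. The step drawn here, read from left to right, is a ring closure of an alpha-diazoimine to a 1,2,3-triazole. The reactant is an open chain with a diazo unit at one end and an imine at the other. C6 is the diazo carbon, N1 is the central nitrogen of that unit and bears a formal positive charge, and N9 is its terminal nitrogen and bears a formal negative charge. C3 carries one hydrogen and is the imine carbon, joined to the imine nitrogen N2 by a double bond and to C6 by a single bond. The product is a triazole, drawn as an uncharged molecule with a five-membered ring of two carbon and three nitrogen atoms. The chain closes between its two end atoms, the imine nitrogen and the terminal diazo nitrogen: N2-N9 forms as the new bond of the step, and the drawing shows no bond broken between any two atoms. With the ring of the product written in alternating single and double bonds, C3-C6 rises to a double bond, and N2-C3 and N1-C6 each drop to a single bond. Each reaction energy is the difference between the reactant and the product, each at its lowest located minimum: what the product side has, less what the reactant side has; throughout this class one molecule becomes another; energies, geometries and harmonic frequencies alike come from B3LYP-D3(BJ)/def2-SVP, gas phase; free energies are for ideal gases at 298.15 K, each species at 1 atm. The electronic reaction energy of this step, -18.1 kcal/mol, becomes -14.5 kcal/mol in free energy: the correction amounts to +3.6 kcal/mol. The correction splits into +1.3 kcal/mol from zero-point energy and thermal enthalpy and +2.3 kcal/mol from the entropy term. Whatever the class, over 14,077 computed steps in which one molecule becomes another, the largest with 26 non-hydrogen atoms, the median of the corrections is 0.0 kcal/mol and four in five fall between -1.7 kcal/mol and +2.8 kcal/mol; for a step whose class is not counted, that gives: the electronic reaction energy as it stands, margin 2.8 kcal/mol. Within the class, over 92 counted steps, the correction has its median at +3.1 kcal/mol; +2.3 kcal/mol to +3.7 kcal/mol holds four of five; this step's own correction lies inside that range. On a further step of the class the estimate of the reaction energy in free energy is its electronic reaction energy plus 3.1 kcal/mol, give or take 0.8 kcal/mol (how far that range reaches from its median); neither margin says how accurate a reaction energy is at this level: each measures the spread of the correction. This step by the coarser rule: -18.1 kcal/mol unchanged, against -14.5 kcal/mol from the calculation, a gap of 3.6 kcal/mol, outside that rule's margin of 2.8 kcal/mol. By the class's rule the estimate is -18.1 kcal/mol plus 3.1 kcal/mol, or -15.0 kcal/mol: a gap of 0.5 kcal/mol to the computed -14.5 kcal/mol, inside that rule's margin of 0.8 kcal/mol; on this step the class's rule is the closer of the two.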